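Look first at what sits on the reacting atoms, and keep the reaction in front of you: `Br[C:5]#[N+:7][O-:2].FC(F)(F)/[N:1]=[CH:3]/c1ccccc1>>FC(F)(F)[N:1]1[C:5](Br)=[N:7][O:2][C@H:3]1c1ccccc1`. The step drawn here, read from left to right, is a 1,3-dipolar cycloaddition of a nitrile oxide to an imine. On the left you have two molecules. In the nitrile oxide, C5 carries a bromine atom and a triple bond to N7, N7 carries a formal positive charge, and O2 carries a formal negative charge. The chain runs from bromine through C5 and N7 to O2, and the atoms that take up new partners are C5 and O2. What do you find on the double bond N1-C3 of the imine? N1 bears a trifluoromethyl group, and C3 bears a hydrogen atom and a phenyl ring.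

Which bonds change? Compare the two sides of the arrow. C5-N1 forms, joining the carbon of the nitrile oxide to the nitrogen of the imine. O2-C3 forms, joining the oxygen of the nitrile oxide to the carbon of the imine. Each of these two new bonds links one molecule to the other. C5-N7 drops to a double bond, and N1-C3 drops to a single bond. And O2-N7? You see a single line there on both sides of the arrow, so the drawing alone shows you no change in it. Does anything leave? No: every atom on the left reappears on the right, and the bonds to bromine, fluorine and hydrogen stay in place.

What is new in the product is a five-membered ring of N1, C5, N7, O2 and C3, with both formal charges gone. C5 now bears N1 beside its bromine, and C3, drawn as a stereocentre, bears O2 beside its hydrogen atom and phenyl ring.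

On geometries from B3LYP-D3(BJ)/def2-SVP throughout: electronic energies in the gas phase, with barriers from the separated molecules. This step's barrier is 5.6 kcal/mol at B3LYP-D3(BJ)/def2-SVP and 9.6 kcal/mol at ωB97M-V/def2-TZVP: it moves by +4.0 kcal/mol. Eight of ten of the 50 steps of its class computed alike show a move between +3.3 kcal/mol and +5.4 kcal/mol, with a median of +4.3 kcal/mol: this step lies inside that span. For a next step of this class computed alike: add the class's median to the barrier at B3LYP-D3(BJ)/def2-SVP and allow for 1.1 kcal/mol: in eight of ten or more of these steps the sum lay that near the barrier at ωB97M-V/def2-TZVP. For this step too the sum came within the allowance: 9.9 kcal/mol, 0.3 kcal/mol from its barrier at ωB97M-V/def2-TZVP; with nothing added the two barriers lie 4.0 kcal/mol apart; this step is itself among the 50 steps counted.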